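Student: How near to the calculation can one get for this cycloaddition from the drawn structures alone, in the barrier and in the shape of the saddle point?

Tutor: Let us begin with what the forecaster could see. It had the two reactants, the product, the bonds that change, and the name of the method and the medium. It had no energy, no length and no bond order from the calculation. The reaction as drawn is `C/[CH:8]=[CH:2]/[CH:6]=[CH2:4].C=C[CH:5]=[O:3]>>C=C[C@H:5]1[CH2:4][CH:6]=[CH:2][C@H:8](C)[O:3]1`, and partner A is `[CH2:4]=[CH:6]/[CH:2]=[CH:8]/C`, which bears C2, C4, C6 and C8, and partner B is `C=C[CH:5]=[O:3]`, which bears O3 and C5. Reading the drawing, C4-C5 forms and C8-O3 forms. C6-C2 rises to a double bond, while C4-C6, C2-C8 and C5-O3 each drop to a single bond. The product holds a ring of six atoms, with a methyl group on C8 and a vinyl group on C5.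

Now the reasoning. The forecaster judged C5 to be the electrophilic end of its molecule, and it thought, probably mistakenly, that the neighbouring vinyl group sharpens this, whereas a conjugated vinyl group usually makes a carbonyl carbon less electrophilic. The forecaster reasoned that the methyl group on C8 pushes electron density toward C4, so that C4 should reach for C5 readily. The oxygen was expected to close onto C8 from a greater distance, and the forecaster thought that the methyl group would help to keep it away. It therefore expected two unequal forming bonds at the saddle point, with the gap between carbon and oxygen the longer one. On the barrier, the forecaster argued that a carbonyl group should be a reluctant two-atom component, and it thought the methyl group would help the four-carbon component only weakly. It expected in addition an entropy cost for bringing two molecules together. The forecaster judged that bond formation would be partial yet substantial, so that the saddle point should lie in the middle of the path.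

Then the calculation, starting with geometry. The reacting atoms form a ring of six atoms in an exo arrangement, and the optimised saddle point has C4-C5 measuring 2.07 Å at the transition state. For this carbon-carbon distance, the forecast of 2.10 Å for C4-C5 came out 0.03 Å too long, which counts as a hit. The other new contact is C8-O3 measuring 1.99 Å. The forecast of 2.50 Å for C8-O3 came out 0.51 Å too long.

How far have the two bonds come? A word on definitions is needed here: the bond orders are of Wiberg's kind, in the IAO basis and the charges are IAO charges, at B3LYP-D3(BJ)/def2-SVP. By that measure C4-C5 has covered 47% of the way to its product bond order at the transition state, and C8-O3 has covered 39% of the way to its product bond order. Across the pair, on average the two forming bonds stand at 43% of their change in bond order. On where the saddle point lies along the path, the blind forecast that the transition state would be central holds: the transition state is central.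

The energy comes at the end, and its convention must be fixed beforehand: what follows is free energy (harmonic, 1 M) at ωB97M-V/def2-TZVP on geometries from B3LYP-D3(BJ)/def2-SVP in the gas phase wherever nothing else is named, with each barrier counted from the separated molecules. Splitting the electronic part between the two molecules, the 27.7 kcal/mol of electronic energy to distort partner A, the 13.6 kcal/mol of electronic energy to distort partner B and the electronic interaction energy of -20.8 kcal/mol between them add up to the barrier of 20.5 kcal/mol in electronic energy above the separated molecules at B3LYP-D3(BJ)/def2-SVP in the gas phase. With the thermal terms included, the climb comes out as a barrier of 37.8 kcal/mol in free energy (harmonic, 1 M) above the separated molecules at ωB97M-V/def2-TZVP//B3LYP-D3(BJ)/def2-SVP in the gas phase. Set against that figure, the blind forecast of 33.0 kcal/mol for the barrier in free energy (harmonic, 1 M) above the separated molecules at ωB97M-V/def2-TZVP//B3LYP-D3(BJ)/def2-SVP in the gas phase came out 4.8 kcal/mol too low.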